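Today we have one pair of starting structures and two ways for them to join, and I want you to read the fork off the drawings. Here is one molecule, `C/[N+:7]([CH2-:6])=[CH:9]/C`, and here is the other, `CC(C)[C:2]#[C:5]C`. Start with the one that carries charges. What do you see? A chain of three atoms, C6, N7 and C9. N7 has the positive charge and a methyl group, C6 is a methylene end with the negative charge, and C9 is double-bonded to N7 and carries a methyl group of its own. Now the other molecule. C2 and C5 are joined by a triple bond; C2 carries an isopropyl group and C5 a methyl group. The two carbons at the ends of the chain, C6 and C9, each bond to one carbon of that triple bond, and a ring of five atoms closes.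

Which carbon goes to which? That is the fork. Path 2 joins C9 to C2 and C6 to C5: `C/[N+:7]([CH2-:6])=[CH:9]/C.CC(C)[C:2]#[C:5]C>>CC(C)[C:2]1=[C:5](C)[CH2:6][N:7](C)[C@@H:9]1C`. Path 1 joins C9 to C5 and C6 to C2: `C/[N+:7]([CH2-:6])=[CH:9]/C.CC(C)[C:2]#[C:5]C>>CC(C)[C:2]1=[C:5](C)[C@H:9](C)[N:7](C)[CH2:6]1`. Look at what that does to the substituents. On path 2, C9 with its methyl group is bonded to C2 with its isopropyl group. On path 1, C9 is bonded to C5 with its methyl group. On both paths two new bonds form, C9-N7 drops to a single bond, and C2 and C5 end up joined by a double bond.

What is open? Three questions. How far have the new bonds come at each transition state? How high is each barrier? And how do the two products compare?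

Let us walk along path 2. One convention for you: bond orders are Wiberg bond orders in the IAO basis, at B3LYP-D3(BJ)/def2-SVP. At the transition state of path 2 the reacting atoms form a ring of five atoms. The optimised structure has lengths of 2.47 Å for C9-C2 and 2.47 Å for C6-C5 at the transition state of path 2. How far have these two bonds come? C9-C2 has covered 21% of the way to its product bond order, and C6-C5 has covered 22% of the way to its product bond order. Does one of them run in front? At the transition state of path 2, C6-C5 and C9-C2 are about equally far along.

Now path 1, with the pairing swapped. Here too the reacting atoms form a ring of five atoms. The saddle point shows lengths of 2.47 Å for C9-C5 and 2.47 Å for C6-C2 at the transition state of path 1. And the progress? C9-C5 has covered 21% of the way to its product bond order, and C6-C2 has covered 22% of the way to its product bond order. Is either bond in front here? C6-C2 and C9-C5 are about equally far along at the transition state of path 1.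

Now the energies. Keep this in mind: the setting, unless another is named: electronic energy, ωB97M-V/def2-TZVP//B3LYP-D3(BJ)/def2-SVP, the gas phase, with a barrier measured from the separated molecules. How high is each barrier? In the calculation, the barrier in electronic energy above the separated molecules at ωB97M-V/def2-TZVP//B3LYP-D3(BJ)/def2-SVP in the gas phase on path 1, 4.5 kcal/mol, and that on path 2, 4.4 kcal/mol, are about the same. Side by side, the barrier in electronic energy above the separated molecules at ωB97M-V/def2-TZVP//B3LYP-D3(BJ)/def2-SVP in the gas phase of path 2 and that of path 1 lie 0.1 kcal/mol apart, which counts as about the same. Which path, then? Path 2 and path 1 lie too close to name a winner.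

What about the transition states themselves? Do the two new bonds differ in length inside each one? C9-C2 at the transition state of path 2, 2.47 Å, and C6-C5, 2.47 Å, are about the same. C9-C5 at the transition state of path 1, 2.47 Å, and C6-C2, 2.47 Å, are about the same. Where does each saddle point stand along its path? The transition state is early in both paths.

Now the products, `CC1=C(C(C)C)[C@@H](C)N(C)C1` from path 2 and `CC1=C(C(C)C)CN(C)[C@H]1C` from path 1. How do they compare in energy with the starting molecules? Here the calculation has it that the reaction energy in electronic energy between the separate, relaxed molecules of the two sides at ωB97M-V/def2-TZVP//B3LYP-D3(BJ)/def2-SVP in the gas phase on path 1, -83.1 kcal/mol, is lower than that on path 2, -80.8 kcal/mol. You can set another pair of barriers beside those: the barrier in electronic energy above the separated molecules at B3LYP-D3(BJ)/def2-SVP in the gas phase on path 1, 1.7 kcal/mol, and that on path 2, 1.6 kcal/mol, are about the same.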